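The step is drawn as `CC[C:1](O)=[O:5].C[CH2:2][CH:4](C)[NH2:8]>>[H]/[N:8]=[CH:4]\C.CC[C:1](O)([OH:5])[CH2:2]C`. A class here gathers steps in which the same bonds change; in this step a carbon-carbon bond forms, a hydrogen-oxygen bond forms, a carbon-carbon bond breaks, a hydrogen-nitrogen bond breaks, a carbon-nitrogen single bond becomes a double bond and a carbon-oxygen double bond becomes a single bond; its fellow members are steps that start from two molecules, from a public data set, recomputed here. The sorting looks at the changing bonds and at which of them share an atom, at nothing beyond in the molecules; the members hold up to 10 non-hydrogen atoms.

Which bonds have to be made and broken? C2-C1 forms and H8-O5 forms, while C4-C2 breaks and N8-H8 breaks. C4-N8 rises to a double bond, and C1-O5 drops to a single bond.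

What are the two molecules? One is propanoic acid, whose carboxyl carbon C1 carries an ethyl group, a hydroxyl group and the doubly bonded oxygen O5. The other is a primary amine of four carbons. Its C4 carries a methyl group, one hydrogen, the amino nitrogen N8 and the methylene carbon C2, and C2 carries a methyl group of its own. N8 bears two hydrogens, and H8 is one of them.

Which atoms make up the reacting centre? At the saddle point C1, C2, C4, N8, H8 and O5 form a ring of six atoms.

What is new in the products? The four carbons of the amine are split two and two. The methylene carbon C2 with its methyl group is now a second ethyl group on C1, and C1 also bears two hydroxyl groups, one of them O5 with the former H8, in a geminal diol of five carbons. The other product is an imine of two carbons: C4 bears a methyl group and one hydrogen, and N8 bears one hydrogen.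

Counted from the separated molecules: electronic energies, gas phase, geometries from B3LYP-D3(BJ)/def2-SVP throughout. From B3LYP/def2-SVP to B3LYP-D3(BJ)/def2-SVP this step's barrier goes from 81.5 kcal/mol to 73.4 kcal/mol: by -8.1 kcal/mol. The class's own record, 98 steps computed alike: a median move of -7.1 kcal/mol, eight of ten from -8.4 kcal/mol to -5.4 kcal/mol: this step lies inside that span. Add the class's median to a barrier at B3LYP/def2-SVP: in eight of ten or more of these steps the sum lay within 1.7 kcal/mol of the barrier at B3LYP-D3(BJ)/def2-SVP; on a next step of the class allow for as much. Taken as it is, this step's barrier at B3LYP/def2-SVP misses the one at B3LYP-D3(BJ)/def2-SVP by 8.1 kcal/mol; once the median is added the distance is 1.0 kcal/mol (the sum: 74.4 kcal/mol): within the allowance. This step is one of the 98 steps counted.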